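Notes to self on what "the barrier" means for this rearrangement, `CO[C:5](=[CH2:4])[O:1][CH2:7][C:3](C(C)(C)C)=[CH2:6]>>CO[C:5]([CH2:4][CH2:6][C:3](C(C)(C)C)=[CH2:7])=[O:1]`.

Start with what is drawn in `[CH2:4]=[C:5](OC)[O:1][CH2:7][C:3](=[CH2:6])C(C)(C)C`. C5 carries a methoxy group, a double bond to the methylene C4, and the oxygen O1. O1 is joined to the methylene C7, and C7 to C3. C3 bears the tert-butyl group and a double bond to the methylene C6. Both ends that have to meet, C4 and C6, carry only hydrogens. To reach `[CH2:7]=[C:3]([CH2:6][CH2:4][C:5](=[O:1])OC)C(C)(C)C`, C4-C6 forms and O1-C7 breaks. C5-O1 rises to a double bond and C7-C3 rises to a double bond. C4-C5 drops to a single bond and C3-C6 drops to a single bond. The reacting atoms form a ring of six atoms at the transition state, a chair.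

Now the expectation from the structures alone. The forecaster reasoned that the methoxy group on C5 should weaken the bond from oxygen to the allylic carbon and steady the positive character developing there. The forecaster judged the tert-butyl group on C3 to be only a small perturbation, since C3 would make no new bond. The forecaster thought that the chair should be the best arrangement, because the unsubstituted ends would leave nothing to compete for positions. For the reaction energy, the forecaster expected a strongly negative value, because a weaker pair of bonds would be exchanged for a carbon-carbon single bond and an ester carbonyl. The forecaster thought that this drive should be somewhat reduced by the substitution of the product alkene (mistakenly, since the alkene at C3 is equally substituted in reactant and product) and by the stabilisation that the starting material would already have.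

Convention before anything else: unless something else is named, an energy here is an electronic energy at ωB97M-V/def2-TZVP on geometries from B3LYP-D3(BJ)/def2-SVP in the gas phase, and a barrier is counted from the reactant at its lowest located minimum. In that convention the saddle point comes with a barrier of 25.4 kcal/mol in electronic energy above the reactant at its lowest located minimum at ωB97M-V/def2-TZVP//B3LYP-D3(BJ)/def2-SVP in the gas phase. The blind forecast of 26.0 kcal/mol for the barrier in electronic energy above the reactant at its lowest located minimum at ωB97M-V/def2-TZVP//B3LYP-D3(BJ)/def2-SVP in the gas phase came out 0.6 kcal/mol too high, which counts as a hit.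

Where the count begins is a choice. The same saddle point has a barrier of 21.8 kcal/mol in electronic energy above the minimum at the reactant end of the path at ωB97M-V/def2-TZVP//B3LYP-D3(BJ)/def2-SVP in the gas phase.

Next, the same structures under several methods: keeping the structures of the saddle point and of the minima on both sides as B3LYP-D3(BJ)/def2-SVP gave them, the barrier in electronic energy above the reactant at its lowest located minimum in the gas phase is 20.7 kcal/mol at B3LYP-D3(BJ)/def2-SVP, 19.0 kcal/mol at B3LYP-D3(BJ)/def2-TZVP, 26.7 kcal/mol at M06-2X/def2-TZVP, 27.0 kcal/mol at ωB97X-D/def2-SVP and 25.4 kcal/mol at ωB97M-V/def2-TZVP. The shifts come one by one. To begin, going from B3LYP-D3(BJ)/def2-SVP to B3LYP-D3(BJ)/def2-TZVP//B3LYP-D3(BJ)/def2-SVP, in electronic energy in the gas phase, lowers the barrier, counted from the reactant at its lowest located minimum, by 1.7 kcal/mol. Then, going from B3LYP-D3(BJ)/def2-SVP to M06-2X/def2-TZVP//B3LYP-D3(BJ)/def2-SVP, in electronic energy in the gas phase, raises the barrier, counted from the reactant at its lowest located minimum, by 6.0 kcal/mol. For the remaining one, going from B3LYP-D3(BJ)/def2-SVP to ωB97X-D/def2-SVP//B3LYP-D3(BJ)/def2-SVP, in electronic energy in the gas phase, raises the barrier, counted from the reactant at its lowest located minimum, by 6.3 kcal/mol.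

Finally the two sides of the step: the calculation finds a reaction energy in electronic energy between the separate, relaxed molecules of the two sides at ωB97M-V/def2-TZVP//B3LYP-D3(BJ)/def2-SVP in the gas phase that comes to -35.2 kcal/mol. On that quantity, the blind forecast of -24.0 kcal/mol for the reaction energy in electronic energy between the separate, relaxed molecules of the two sides at ωB97M-V/def2-TZVP//B3LYP-D3(BJ)/def2-SVP in the gas phase came out 11.2 kcal/mol too high.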